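Two bonds change in `NN/[N:7]=[CH:8]/O>>[H]/[O+]=[C-:8]\[NH:7]NN`. As drawn, the reactant is a chain of three nitrogen atoms that ends in a carbon-nitrogen double bond, and the carbon of that double bond carries a hydroxyl group and one hydrogen. In the product the hydrogen stands on the neighbouring nitrogen, and the carbon is drawn with a formal negative charge beside a positively charged oxygen. C8-H8 breaks and N7-H8 forms.

Reactant end of the path, transition state, product end: in that order, the Wiberg orders (IAO basis, at B3LYP-D3(BJ)/def2-SVP) of the bonds that change: N7-H8 0.04, 0.42, 0.85; C8-H8 0.91, 0.47, 0.06.

The synchronicity at the transition state is 0.95: it is counted over the bonds that form or break (N7-H8 and C8-H8), and 1 would mean that all of them have gone through the same share of their change in bond order.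

Again reactant end, transition state, product end of the path: the named atoms' IAO charges, at B3LYP-D3(BJ)/def2-SVP, in e: C8 0.17, -0.02, -0.01; H8 0.11, 0.21, 0.22; N7 -0.23, -0.20, -0.16.

C8 is the carbon at the end of the chain, bonded to the hydroxyl oxygen on one side and to the imine nitrogen on the other, and it is the atom from which the hydrogen departs; in the calculation, the largest shift toward negative charge among the named atoms on the way to the transition state is C8's: 0.19 e. In the drawing of the product this same carbon keeps only its two heavy-atom neighbours, the oxygen and the nitrogen.

Of the whole shift in charge on the named atoms the larger part lies before the transition state.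

The hydrogen H8 travels between two directly bonded atoms, from the carbon to the nitrogen that continues into the hydrazine-like end of the chain. For this transfer of H8 the computed path shows a barrier in electronic energy above the minimum at the reactant end of the path at ωB97M-V/def2-TZVP//B3LYP-D3(BJ)/def2-SVP in the gas phase that comes to 71.3 kcal/mol.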